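`FC(F)(F)c1ccc([C@H:2]([CH3:5])[O:3][CH:9]=[O:8])cc1`

H5-O8 forms, while H5-C5 and C2-O3 break, in the reaction `FC(F)(F)c1ccc([C@H:2]([CH3:5])[O:3][CH:9]=[O:8])cc1>>FC(F)(F)c1ccc([CH:2]=[CH2:5])cc1.[O:3]=[CH:9][OH:8]`. As drawn, from left to right, this step is an ester pyrolysis (syn elimination of an acid from a carboxylic or carbonic ester).

On the left stands a single molecule, a formate ester. C2 is the carbon joined to the benzene ring, and the trifluoromethyl group sits para to it on that ring. C2 also carries one hydrogen, the methyl carbon C5 and the ester oxygen O3, and it is drawn as a stereocentre. C5 carries three hydrogens, and H5 is one of them. O3 is joined to C9, the formyl carbon, which carries one hydrogen and a double bond to O8.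

On the right stand two molecules. One is a styrene with the trifluoromethyl group para to its vinyl group; C2 is the vinyl carbon on the ring, bearing one hydrogen, and C5 is the methylene end. The other is formic acid, with O3 as its carbonyl oxygen and O8 as its hydroxyl oxygen.

H5 passes from C5 to O8, where H5-O8 is the new bond. H5-C5 breaks, and C2-O3 is lost, which parts the formic acid from C2. C5-C2 rises to a double bond. O3-C9 rises to a double bond, and C9-O8 drops to a single bond. The reacting atoms form a ring of six atoms: C2, O3, C9, O8, H5 and C5.

One set of geometries, optimised at B3LYP-D3(BJ)/def2-SVP, serves both levels; the comparison is of electronic energies in the gas phase; reaction energies are differences between the separate, relaxed molecules of the two sides. This step's reaction energy reads 14.6 kcal/mol at B3LYP/def2-SVP and 19.0 kcal/mol at B3LYP-D3(BJ)/def2-SVP: the reaction energy shifts by +4.4 kcal/mol. Within the class, over 220 counted steps, the shift has a median of +4.8 kcal/mol, eight of ten from +3.9 kcal/mol to +6.5 kcal/mol; among those counted, this step lies inside that span. With a further step of this class in hand, its reaction energy at B3LYP/def2-SVP plus 4.8 kcal/mol stands for the one at B3LYP-D3(BJ)/def2-SVP, allowing 1.7 kcal/mol, as far as that span reaches from the median; such a margin covers the move from one level to the other and says nothing of the error left at the second. Applied to this step, the rule turns 14.6 kcal/mol into 19.4 kcal/mol (plus 4.8 kcal/mol); at B3LYP-D3(BJ)/def2-SVP the calculation gives 19.0 kcal/mol, 0.4 kcal/mol away, inside the margin.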